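Consider this step at the reactant end of the path, before any bond has started to change. As drawn, the whole reaction is `C[Si](C)(C)C[C:3]1=[CH:9][CH:2]=[CH:6][C@@H:8]1[SiH3:5]>>C[Si](C)(C)C[C:3]1=[CH:8][C@@H:6]([SiH3:5])[CH:2]=[CH:9]1`. As drawn, from left to right, this step is a [1,5]-sigmatropic shift of a silyl group around a cyclopentadiene ring.

The reactant, `C[Si](C)(C)C[C:3]1=[CH:9][CH:2]=[CH:6][C@@H:8]1[SiH3:5]`, is a cyclopentadiene: a five-membered ring of carbon atoms that runs C3, C9, C2, C6, C8 and back to C3. Its two ring double bonds lie between C3 and C9 and between C2 and C6, and a single bond joins C9 to C2. C8 is the one saturated ring carbon. It carries one hydrogen and the silyl group, whose silicon atom is Si5, with three hydrogens of its own. The ring neighbours of C8 are C3 and C6, and both matter in this account. C3 carries no hydrogen; its substituent is a methylene group that bears a trimethylsilyl group. C6, like C9 and C2, carries one hydrogen and no other substituent. The carbon that holds Si5 at this end of the path therefore stands directly beside the substituted carbon C3 on one side, and beside the unsubstituted carbon C6 on the other.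

The product, `C[Si](C)(C)C[C:3]1=[CH:8][C@@H:6]([SiH3:5])[CH:2]=[CH:9]1`, is an isomer of the reactant and again a cyclopentadiene. Here C6 is the saturated ring carbon, with one hydrogen and Si5 attached. C8 keeps its hydrogen and now stands in a double bond to C3, and the other ring double bond lies between C2 and C9. The methylene group with its trimethylsilyl group stays on C3, and every ring hydrogen stays on its carbon.

Reading from one structure to the other gives the changes. Si5-C6 forms and Si5-C8 breaks, so the silyl group passes from one ring carbon to the adjacent one. Within the ring, C8-C3 rises to a double bond and C2-C9 rises to a double bond. C6-C2 drops to a single bond and C9-C3 drops to a single bond.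

How far a bond has come means the share that it has made of its change in Wiberg bond order between the path's two ends; energies are electronic, at B3LYP-D3(BJ)/def2-SVP, in the gas phase, counted from the minimum at the reactant end of the path. The barrier comes to 15.1 kcal/mol, the reaction energy to +0.5 kcal/mol. At the saddle point Si5-C6 measures 2.13 Å (bond order 0.45) and Si5-C8 measures 2.14 Å (bond order 0.43). On the mean the two forming and breaking bonds have come 51% of their way at the saddle point; the 152 steps of its class computed alike show a median of 51%, eight of ten between 49% and 54%: this step lies inside that span. These steps split at their median reaction energy, +1.4 kcal/mol: the half with the lower reaction energies has its saddle points at a median of 50%, the other half at 52%: in this class the bonds have come less far at the saddle points of the steps with the lower reaction energies; this step is of the half with the lower reaction energies. Its class beside two others computed alike, in the order of their median reaction energies; each gives that median and the median of how far the bonds have come at the saddle points: 165 steps of the kind a Curtius rearrangement: -47.7 kcal/mol, 35%; 415 steps of the kind a 1,3-dipolar cycloaddition of a nitrone to an alkene: -20.9 kcal/mol, 39%; this step's own class, 152 steps: +1.4 kcal/mol, 51%. In this step's class the bonds have come within 3 points of the class's median in eight of ten or more of the steps: so much to allow for on a next step of the class; less far the lower that next step's reaction energy. At the more reliable ωB97M-V/def2-TZVP the median reaction energy for the Curtius rearrangement would be about -56 kcal/mol in place of -47.7 kcal/mol.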